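`C[C@H](c1c(F)c(F)c(F)c(F)c1F)[CH:8]=[O+:5][BH3-:9]`

I start with the drawing. C8 carries one hydrogen and a double bond to O5, and O5 bears a positive formal charge. O5 is bonded to boron B9, which bears a negative formal charge and holds three hydrogens, H9 among them. Next to C8 sits a stereocentre with a methyl group, one hydrogen and a pentafluorophenyl ring.

Here is the step: `C[C@H](c1c(F)c(F)c(F)c(F)c1F)[CH:8]=[O+:5][BH3-:9]>>C[C@H](c1c(F)c(F)c(F)c(F)c1F)[CH2:8][O:5][BH2:9]`.

As drawn, from left to right, this step is a hydride shift from boron to carbon in the Lewis adduct of a borane and a carbonyl compound.

What must change? I read it off the two sides. B9-H9 breaks. H9-C8 forms. C8-O5 drops to a single bond. Both formal charges are gone on the right.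

How high is the pass? The forecaster pictured a tight passage for the hydride with acute angles at boron and oxygen. A barrier should stand in the way. The pentafluorophenyl ring should make C8 more electrophilic and should ease the transfer. The forecaster judged that the methyl branch would matter little. And the energy of the whole step? The forecaster reasoned that the new carbon-hydrogen bond and the strengthened oxygen-boron bond would outweigh the boron-hydride bond and the carbon-oxygen pi bond. The loss of the charge separation should help as well. The electron-poor ring should add a bit more driving force. The forecaster concluded with one figure for each quantity.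

Now I need a number. What follows is electronic energy at ωB97M-V/def2-TZVP on geometries from B3LYP-D3(BJ)/def2-SVP in the gas phase wherever nothing else is named, with each barrier counted from the reactant at its lowest located minimum.

The calculation gives a 13.7 kcal/mol barrier in electronic energy above the reactant at its lowest located minimum at ωB97M-V/def2-TZVP//B3LYP-D3(BJ)/def2-SVP in the gas phase. I take that as my starting point.

The blind forecast of 12.0 kcal/mol for the barrier in electronic energy above the reactant at its lowest located minimum at ωB97M-V/def2-TZVP//B3LYP-D3(BJ)/def2-SVP in the gas phase was 1.7 kcal/mol too low, which counts as a hit.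

Now I change the kind of energy, one term at a time. Zero-point energy is the vibrational energy that a molecule keeps even in its lowest state. With that term in, I have a 12.9 kcal/mol barrier in electronic energy with zero-point energy above the reactant at its lowest located minimum at ωB97M-V/def2-TZVP//B3LYP-D3(BJ)/def2-SVP in the gas phase. Enthalpy comes next, and I write down a 12.5 kcal/mol barrier in enthalpy above the reactant at its lowest located minimum at ωB97M-V/def2-TZVP//B3LYP-D3(BJ)/def2-SVP in the gas phase. On to free energy, where the harmonic treatment yields a 13.2 kcal/mol barrier in free energy (harmonic, 1 atm) above the reactant at its lowest located minimum at ωB97M-V/def2-TZVP//B3LYP-D3(BJ)/def2-SVP in the gas phase. I switch the standard state and note a 13.2 kcal/mol barrier in free energy (harmonic, 1 M) above the reactant at its lowest located minimum at ωB97M-V/def2-TZVP//B3LYP-D3(BJ)/def2-SVP in the gas phase. Then I treat the low modes and arrive at a 13.3 kcal/mol barrier in free energy (low modes after Grimme, 1 atm) above the reactant at its lowest located minimum at ωB97M-V/def2-TZVP//B3LYP-D3(BJ)/def2-SVP in the gas phase. Their version with the other standard state is a 13.3 kcal/mol barrier in free energy (low modes after Grimme, 1 M) above the reactant at its lowest located minimum at ωB97M-V/def2-TZVP//B3LYP-D3(BJ)/def2-SVP in the gas phase.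

That covers the kinds of energy. I keep the geometries and swap the level.

On the geometries optimised at B3LYP-D3(BJ)/def2-SVP, the saddle point's and those of the minima on both sides, the barrier in electronic energy above the reactant at its lowest located minimum in the gas phase comes to 14.8 kcal/mol at B3LYP-D3(BJ)/def2-SVP, 14.4 kcal/mol at B3LYP-D3(BJ)/6-31G(d), 14.4 kcal/mol at B3LYP-D3(BJ)/def2-TZVP, 13.9 kcal/mol at ωB97X-D/def2-TZVP and 13.7 kcal/mol at ωB97M-V/def2-TZVP.

I check each shift in turn. Set against B3LYP-D3(BJ)/def2-SVP, B3LYP-D3(BJ)/6-31G(d)//B3LYP-D3(BJ)/def2-SVP moves the barrier, counted from the reactant at its lowest located minimum, by 0.4 kcal/mol, which counts as about the same, both in electronic energy in the gas phase. Next, set against B3LYP-D3(BJ)/def2-SVP, B3LYP-D3(BJ)/def2-TZVP//B3LYP-D3(BJ)/def2-SVP moves the barrier, counted from the reactant at its lowest located minimum, by 0.4 kcal/mol, which counts as about the same, both in electronic energy in the gas phase. Then, set against B3LYP-D3(BJ)/def2-SVP, ωB97X-D/def2-TZVP//B3LYP-D3(BJ)/def2-SVP moves the barrier, counted from the reactant at its lowest located minimum, by 0.9 kcal/mol, which counts as about the same, both in electronic energy in the gas phase.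

One question remains: where does the step lead? The path ends with a reaction energy in electronic energy between the minima at the two ends of the path at ωB97M-V/def2-TZVP//B3LYP-D3(BJ)/def2-SVP in the gas phase that comes to -41.3 kcal/mol. The separate molecules give a reaction energy in electronic energy between the separate, relaxed molecules of the two sides at ωB97M-V/def2-TZVP//B3LYP-D3(BJ)/def2-SVP in the gas phase that comes to -41.3 kcal/mol.

The blind forecast of -28.0 kcal/mol for the reaction energy in electronic energy between the separate, relaxed molecules of the two sides at ωB97M-V/def2-TZVP//B3LYP-D3(BJ)/def2-SVP in the gas phase was 13.3 kcal/mol too high.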